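The bonds that have to be made and broken come straight off the drawing, and here it is: `C/[CH:1]=[C:7](Cl)/[CH:2]=[CH:8]\[CH3:9]>>C[CH2:1]/[C:7](Cl)=[CH:2]\[CH:8]=[CH2:9]`. What has to form, and what has to go? You can see that H9 sits on C9 on the left and on C1 on the right. The new bond is H9-C1, and H9-C9 breaks.

What does that do to the carbons in between? Between C9 and C1 lie C8, C2 and C7, and you can read each bond from the two sides of the arrow. C7-C1 drops to a single bond, and C2-C7 rises to a double bond. C8-C2 drops to a single bond, and C9-C8 rises to a double bond. The chlorine stays on C7 throughout.

The step drawn here, read from left to right, is a [1,5]-sigmatropic hydrogen shift.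

Where do the numbers for this step come from? The saddle point and the minima on both sides were optimised at B3LYP-D3(BJ)/def2-SVP. The levels ωB97X-D/def2-SVP and ωB97X-D/def2-TZVP are single points on those geometries. That leaves you with open questions. How far does the barrier differ from level to level? How high is it at each one? And what do the two ends of the step do?

Unless something else is named, barriers are counted from the reactant at its lowest located minimum and given in electronic energy, in the gas phase, at B3LYP-D3(BJ)/def2-SVP.

Begin with the level that shares its basis set with the geometry's own level: going from B3LYP-D3(BJ)/def2-SVP to ωB97X-D/def2-SVP//B3LYP-D3(BJ)/def2-SVP, in electronic energy in the gas phase, raises the barrier, counted from the reactant at its lowest located minimum, by 1.4 kcal/mol. Next comes the level with the other basis set: going from B3LYP-D3(BJ)/def2-SVP to ωB97X-D/def2-TZVP//B3LYP-D3(BJ)/def2-SVP, in electronic energy in the gas phase, raises the barrier, counted from the reactant at its lowest located minimum, by 1.9 kcal/mol.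

Now for the barriers themselves, in the same order of levels: keeping the structures of the saddle point and of the minima on both sides as B3LYP-D3(BJ)/def2-SVP gave them, the barrier in electronic energy above the reactant at its lowest located minimum in the gas phase is 34.8 kcal/mol at B3LYP-D3(BJ)/def2-SVP, 36.2 kcal/mol at ωB97X-D/def2-SVP and 36.7 kcal/mol at ωB97X-D/def2-TZVP.

What separates the two ends of the step, with H9 on C9 and with the former H9 on C1? The geometry's own level gives a reaction energy of -0.5 kcal/mol between the reactant and the product, each at its lowest located minimum, in electronic energy at B3LYP-D3(BJ)/def2-SVP in the gas phase. Next to it you have a reaction energy of -0.9 kcal/mol between the reactant and the product, each at its lowest located minimum, in electronic energy at ωB97X-D/def2-SVP//B3LYP-D3(BJ)/def2-SVP in the gas phase. The third level brings a reaction energy of -2.1 kcal/mol between the reactant and the product, each at its lowest located minimum, in electronic energy at ωB97X-D/def2-TZVP//B3LYP-D3(BJ)/def2-SVP in the gas phase.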